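The bonds to make in `C/[CH:9]=[CH:7]\[CH:2]=[CH2:4].FC(F)[CH:6]=[O:5]>>C[C@H:9]1[CH:7]=[CH:2][CH2:4][C@@H:6](C(F)F)[O:5]1` are C4-C6 and C9-O5. C6-O5, C4-C2 and C7-C9 each drop to a single bond, and C2-C7 rises to a double bond. On the left stand the diene `[CH2:4]=[CH:2]/[CH:7]=[CH:9]\C`, with a methyl group on C9, and the aldehyde `[O:5]=[CH:6]C(F)F`, with a difluoromethyl group on C6. The product ring holds C9, C7, C2, C4, C6 and O5, six atoms in all. The step drawn here, read from left to right, is a hetero-Diels-Alder reaction of a diene with a heterodienophile. The saddle point is the exo one, with the difluoromethyl group as the reference group, and the reacting atoms form a ring of six atoms there.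

A synthetic chemist wants one number from this: how high is the barrier? Yet one saddle point can carry several numbers. From where is the climb counted? How does the figure move when the method changes, and what does a solvent do to it?

Start with one fixed setting. The setting, unless another is named: electronic energy, ωB97M-V/def2-TZVP//B3LYP-D3(BJ)/def2-SVP, the gas phase, with a barrier measured from the separated molecules. There the calculation arrives at a 22.1 kcal/mol barrier at ωB97M-V/def2-TZVP//B3LYP-D3(BJ)/def2-SVP in the gas phase, in electronic energy, above the separated molecules.

A pair of molecules can also be counted from the complex they form, which gives a second zero beside the separated molecules. Counted from the complex of the two partners the barrier in electronic energy at B3LYP-D3(BJ)/def2-SVP in the gas phase is 3.1 kcal/mol higher than counted from the separated molecules. Keep basis-set superposition in mind: with a double-zeta basis, partners that sit close use each other's basis functions, so the complex and the saddle point both come out a few kcal/mol too low relative to the separated molecules. That complex is the minimum at the reactant end of the path, a starting point of its own. Counted from it, the step has a 21.7 kcal/mol barrier at ωB97M-V/def2-TZVP//B3LYP-D3(BJ)/def2-SVP in the gas phase, in electronic energy, above the complex of the two partners.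

Next the structures stay put and the method that prices them changes. With the saddle point and the minima on both sides kept as optimised at B3LYP-D3(BJ)/def2-SVP, the barrier in electronic energy above the separated molecules in the gas phase comes to 15.0 kcal/mol at B3LYP-D3(BJ)/def2-SVP, 22.1 kcal/mol at B3LYP/6-31G(d), 16.7 kcal/mol at M06-2X/6-31G(d), 17.8 kcal/mol at PBE0-D3(BJ)/def2-TZVP and 22.1 kcal/mol at ωB97M-V/def2-TZVP. Each shift can be read against the method that produced the geometry. From B3LYP-D3(BJ)/def2-SVP to B3LYP/6-31G(d)//B3LYP-D3(BJ)/def2-SVP the barrier, counted from the separated molecules, rises by 7.1 kcal/mol; both barriers are in electronic energy in the gas phase. In the same comparison, from B3LYP-D3(BJ)/def2-SVP to M06-2X/6-31G(d)//B3LYP-D3(BJ)/def2-SVP the barrier, counted from the separated molecules, rises by 1.7 kcal/mol; both barriers are in electronic energy in the gas phase. And once more, from B3LYP-D3(BJ)/def2-SVP to PBE0-D3(BJ)/def2-TZVP//B3LYP-D3(BJ)/def2-SVP the barrier, counted from the separated molecules, rises by 2.8 kcal/mol; both barriers are in electronic energy in the gas phase.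

Solvent comes last, with two liquids and two models of each. For acetonitrile, the barrier, counted from the separated molecules, moves by 0.8 kcal/mol on the way from the gas phase into a conductor-like polarizable continuum model of acetonitrile, at B3LYP-D3(BJ)/def2-SVP, in electronic energy: the two values count as about the same; the barrier, counted from the separated molecules, moves by 0.7 kcal/mol on the way from the gas phase into the SMD (solvation model based on density) continuum model of acetonitrile, at B3LYP-D3(BJ)/def2-SVP, in electronic energy: the two values count as about the same. For toluene, the barrier, counted from the separated molecules, moves by 0.5 kcal/mol on the way from the gas phase into a conductor-like polarizable continuum model of toluene, at B3LYP-D3(BJ)/def2-SVP, in electronic energy: the two values count as about the same; the barrier, counted from the separated molecules, moves by 0.5 kcal/mol on the way from the gas phase into the SMD (solvation model based on density) continuum model of toluene, at B3LYP-D3(BJ)/def2-SVP, in electronic energy: the two values count as about the same.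

That leaves the other end of the path, the product `C[C@H]1C=CC[C@@H](C(F)F)O1`. The step has a reaction energy of -32.5 kcal/mol at B3LYP-D3(BJ)/def2-SVP in the gas phase, in electronic energy, between the minima at the two ends of the path. The step ends with a reaction energy of -36.9 kcal/mol at ωB97M-V/def2-TZVP//B3LYP-D3(BJ)/def2-SVP in the gas phase, in electronic energy, between the minima at the two ends of the path.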